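`CC(C)[C:1](C)=[C:9]=O.FC(F)[CH:4]=[O:8]>>CC(C)[C@:1]1(C)[C:9](=O)[O:8][C@@H:4]1C(F)F`

`CO[C:1](C)=[C:9]=O.FC(F)[CH:4]=[O:8]>>CO[C@@:1]1(C)[C:9](=O)[O:8][C@H:4]1C(F)F`

The two reactions drawn here belong to one class: read from left to right, each is a [2+2] cycloaddition of a ketene with a carbonyl compound to a beta-lactone.

One group is swapped between the two drawings: the isopropyl member has an isopropyl group on C1 of the ketene, and the methoxy member has a methoxy group in that same place. Nothing else in the drawings differs except for the way the product's stereocentres are written. In each ketene, C1 also carries a methyl group and is double-bonded to C9, the central carbon, which has a double bond to its own oxygen. The partner in both reactions is difluoroacetaldehyde: its carbonyl carbon C4 bears one hydrogen and a difluoromethyl group, and O8 is its carbonyl oxygen. Two bonds form in each reaction. C1-C4 joins the end carbon of the ketene to the aldehyde carbon, and C9-O8 joins the central ketene carbon to the aldehyde oxygen. C1-C9 drops to a single bond, and C4-O8 drops to a single bond. The changed group sits directly on C1, an atom that gains a bond. Each product is a four-membered ring of C1, C4, O8 and C9. C9 stays a carbonyl carbon, and C4 still has its hydrogen and difluoromethyl group.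

The kind of energy and the level stay the same throughout: electronic energy, at B3LYP-D3(BJ)/def2-SVP; either member's barrier starts from the separated molecules; both media use one set of geometries, optimised in the gas phase; which barrier is the lower is said only for gaps over 1.0 kcal/mol.

In the gas phase one finds a barrier of 19.7 kcal/mol for the isopropyl member and of 14.8 kcal/mol for the methoxy member; the methoxy member's is the lower by 4.9 kcal/mol.

In a conductor-like polarizable continuum model of acetonitrile, the isopropyl member has a barrier of 18.5 kcal/mol and the methoxy member one of 15.6 kcal/mol: the methoxy member has the lower barrier, by 2.9 kcal/mol.

The barriers move by -1.2 kcal/mol for the isopropyl member and by +0.8 kcal/mol for the methoxy member between the gas phase and the conductor-like model of acetonitrile; taken as the methoxy member's barrier less the isopropyl member's, the gap is -4.9 kcal/mol in the gas phase and -2.9 kcal/mol in the conductor-like model of acetonitrile, a move of 2.0 kcal/mol.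

With 455 pairs of 355 reactions of this class counted, barriers move by 0.9 kcal/mol in the median, gaps by 0.7 kcal/mol, each taken without its sign; in eight of ten pairs the gap moves by 1.5 kcal/mol at most; the order that is called in the gas phase, in 332 pairs, stands in the conductor-like model of acetonitrile in 306, is turned round in 5 and is too close to call in 21; the count takes in this pair too.

Turning to a further pair of the class, the gap in the gas phase carries over to the conductor-like model of acetonitrile as it is, within 1.5 kcal/mol in eight cases of ten; the barriers themselves move somewhat further: 0.9 kcal/mol in the median against 0.7 kcal/mol, less than twice as far; these numbers leave aside how near the continuum model comes to the truth.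

With 2.0 kcal/mol, the move of this pair's gap lies beyond the allowance of 1.5 kcal/mol; the pair's order holds: the methoxy member has the lower barrier in the gas phase and in the conductor-like model of acetonitrile.

How often such an estimate holds was counted on some computed cases of the class; for further cases it may hold less often.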